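`C[BH-:8](C)[O+:9]=[CH:4]Cc1ccc(F)cc1`

Two methyl groups and the hydrogen H8 sit on boron B8, and B8 is joined to oxygen O9. O9 is double-bonded to C4, which bears one hydrogen of its own and a methylene group. That methylene group carries a benzene ring with a fluorine para to it. The reaction as drawn is `C[BH-:8](C)[O+:9]=[CH:4]Cc1ccc(F)cc1>>C[B:8](C)[O:9][CH2:4]Cc1ccc(F)cc1`. As drawn, from left to right, this step is a hydride shift from boron to carbon in the Lewis adduct of a borane and a carbonyl compound.

What are the two parts of this adduct? Cut the link between B8 and O9 in the drawing and two molecules remain: dimethylborane, with H8 on its boron, and para-fluorophenylacetaldehyde, with C4 as its carbonyl carbon and O9 as its carbonyl oxygen. In the adduct B8 has four neighbours and a formal minus charge, O9 a formal plus charge, and the molecule as a whole is neutral.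

Which bonds change? B8-H8 breaks and H8-C4 forms: H8 passes from boron to a carbon that lies two bonds away from B8, through O9. C4-O9 drops to a single bond. B8-O9 is drawn as a single line on both sides. The labels stand on three atoms alone: C4, O9 and B8. The methyl groups, the methylene group and the fluorinated ring carry none.

What is new in the product? C4 now bears two hydrogens, the former H8 among them, and B8 has three neighbours: two methyl carbons and O9. The formal charges are gone, and O9 bears two single bonds.

Gas phase, electronic energies, barriers from the reactant at its lowest located minimum; the geometries come from B3LYP-D3(BJ)/def2-SVP. Between B3LYP-D3(BJ)/def2-SVP and B3LYP-D3(BJ)/def2-TZVP this step's barrier moves by -0.7 kcal/mol: from 11.3 kcal/mol to 10.6 kcal/mol. Of its class 151 steps are computed alike: for them that move has a median of -0.8 kcal/mol, and eight of ten lie between -1.3 kcal/mol and -0.3 kcal/mol: this step lies inside that span. Add the class's median to a barrier at B3LYP-D3(BJ)/def2-SVP: in eight of ten or more of these steps the sum lay within 0.5 kcal/mol of the barrier at B3LYP-D3(BJ)/def2-TZVP; on a next step of the class allow for as much. This step's own sum, 10.5 kcal/mol, misses its barrier at B3LYP-D3(BJ)/def2-TZVP by 0.1 kcal/mol: within the allowance; taken as it is, the barrier at B3LYP-D3(BJ)/def2-SVP misses that at B3LYP-D3(BJ)/def2-TZVP by 0.7 kcal/mol; this step is one of the 151 steps counted.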